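`C/[N:1]=[N:3]/[CH:8]=[CH:9]\O`

Question: what does replacing the hydrogen on C8 by an amino group do to the barrier of the ring closure `C/[N:1]=[N:3]/[CH:8]=[CH:9]\O>>C[N:1]1[N:3]=[CH:8][CH:9]1O`, and what differs at the transition state?

Start from the structures as drawn. The hydrogen member is `C/[N:1]=[N:3]/[CH:8]=[CH:9]\O`, the amino member `C/[N:1]=[N:3]/[C:8](N)=[CH:9]\O`. In each, a chain runs through N1, N3, C8 and C9. N1 bears a methyl group and C9 bears a hydroxyl group. The bond C9-N1 forms and gives a ring of four atoms, `C[N:1]1[N:3]=[CH:8][CH:9]1O` or `C[N:1]1[N:3]=[C:8](N)[CH:9]1O`. C9-C8 drops to a single bond, C8-N3 rises to a double bond, and N3-N1 drops to a single bond. The varied group sits on C8, an inner atom of the chain. C8 takes no part in the new bond but is the direct neighbour of C9, and both bonds from C8 within the chain change their order.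

The forecaster mistakenly reasoned that the amino group, which in fact donates toward C9 as in an enamine, would push electron density along the chain toward N1. From that premise it reasoned that a chain polarized in this way should close with unequal roles for its two ends, and that the hydrogen member would lack this help. The forecaster argued that the amino nitrogen and N3 would be conjugated across the new double bond of the product, and that part of this stabilization should already act at the transition state. The forecaster therefore expected the amino member to have the lower barrier, by a clear margin.

For the energies, what follows is electronic energy at ωB97M-V/def2-TZVP on geometries from B3LYP-D3(BJ)/def2-SVP in the gas phase wherever nothing else is named, with each barrier counted from the minimum at the reactant end of the path. On the direction: the blind forecast that the amino member would have the lower barrier holds: the barrier in electronic energy above the minimum at the reactant end of the path at ωB97M-V/def2-TZVP//B3LYP-D3(BJ)/def2-SVP in the gas phase for the amino member, 45.7 kcal/mol, is lower than that for the hydrogen member, 51.8 kcal/mol. As to the size of the effect, the blind forecast of 4.0 kcal/mol for the gap by which the amino member would lie below the other, both barriers taken in electronic energy above the minimum at the reactant end of the path at ωB97M-V/def2-TZVP//B3LYP-D3(BJ)/def2-SVP in the gas phase, came out 2.1 kcal/mol too small. In the calculation, the barrier in electronic energy above the minimum at the reactant end of the path at ωB97M-V/def2-TZVP//B3LYP-D3(BJ)/def2-SVP in the gas phase of the amino member lies 6.1 kcal/mol below that of the hydrogen member.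

Now the two transition states, where the reacting atoms form a ring of four atoms. The bond to ask about is C9-N1, and the optimised structures say that C9-N1 at the transition state of the amino member, 2.17 Å, is longer than that bond at the transition state of the hydrogen member, 2.13 Å. As for the place on the path, the transition state is central in both members. The ends of the step come next: the reaction energy in electronic energy between the minima at the two ends of the path at ωB97M-V/def2-TZVP//B3LYP-D3(BJ)/def2-SVP in the gas phase for the hydrogen member, 17.5 kcal/mol, is higher than that for the amino member, 6.4 kcal/mol.

The charges remain, and by bond order is meant the Wiberg bond order in the IAO basis, by charge the IAO charge, at B3LYP-D3(BJ)/def2-SVP. At the nitrogen end of the new bond, the charge on N1 at the transition state of the hydrogen member, -0.19 e, and that at the transition state of the amino member, -0.20 e, are about the same. At the carbon end, next to the varied group, the charge on C9 at the transition state of the hydrogen member, 0.14 e, is more positive than that at the transition state of the amino member, 0.09 e. Does the charge on C9 go along with the barrier here? In this pair the lower barrier in electronic energy above the minimum at the reactant end of the path at ωB97M-V/def2-TZVP//B3LYP-D3(BJ)/def2-SVP in the gas phase goes with the less positive charge on C9 at the transition state.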